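`C[C@H](C1CCC1)[CH:3]=[O+:4][BH3-:7]`

What sits on the reacting atoms? C3 carries one hydrogen and a carbon bearing a methyl group and a cyclobutyl ring, and C3 is doubly bonded to O4. O4 bears a formal positive charge and is bound to B7, which carries a formal negative charge and three hydrogens, H7 among them. The step as drawn is `C[C@H](C1CCC1)[CH:3]=[O+:4][BH3-:7]>>C[C@H](C1CCC1)[CH2:3][O:4][BH2:7]`.

As drawn, from left to right, this step is a hydride shift from boron to carbon in the Lewis adduct of a borane and a carbonyl compound.

What has to change? B7-H7 breaks, H7-C3 forms and C3-O4 drops to a single bond. The drawn product keeps B7 on O4, now with two hydrogens, and shows neither atom charged.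

How high should the climb be? The forecaster reasoned that the cationic oxygen would strongly activate C3. It thought the hydride was held close to that carbon already. It expected boron to be relieved of its negative charge as the hydride left. The forecaster argued that the branched alkyl group on C3 would slightly dampen its electrophilicity. It concluded that the barrier should sit somewhat above that of an unsubstituted aldehyde.

And how far down should the product lie? The forecaster reasoned that a weak boron-hydrogen bond and the pi part of the carbonyl would be traded for a strong carbon-hydrogen bond and a much stronger boron-oxygen bond. It expected the gain to be trimmed a little by the alkyl substitution on C3.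

A barrier means little until its terms are fixed. The setting, unless another is named: electronic energy, ωB97M-V/def2-TZVP//B3LYP-D3(BJ)/def2-SVP, the gas phase, with a barrier measured from the reactant at its lowest located minimum.

What stands between the reactant and the product? The calculation places at the saddle point a 14.0 kcal/mol barrier in electronic energy above the reactant at its lowest located minimum at ωB97M-V/def2-TZVP//B3LYP-D3(BJ)/def2-SVP in the gas phase. The blind forecast of 10.0 kcal/mol for the barrier in electronic energy above the reactant at its lowest located minimum at ωB97M-V/def2-TZVP//B3LYP-D3(BJ)/def2-SVP in the gas phase turned out 4.0 kcal/mol too low.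

From where is that count taken? Starting at the end of the path itself, the computed figure is a 14.0 kcal/mol barrier in electronic energy above the minimum at the reactant end of the path at ωB97M-V/def2-TZVP//B3LYP-D3(BJ)/def2-SVP in the gas phase.

What do other levels make of the same geometries? The barrier in electronic energy above the reactant at its lowest located minimum in the gas phase, always with the saddle point and the minima on both sides as optimised at B3LYP-D3(BJ)/def2-SVP, comes to 15.8 kcal/mol at B3LYP-D3(BJ)/def2-SVP, 13.8 kcal/mol at M06-2X/6-311+G(d,p), 14.0 kcal/mol at M06-2X/def2-TZVP, 15.2 kcal/mol at ωB97X-D/def2-SVP and 14.0 kcal/mol at ωB97M-V/def2-TZVP.

Each can be set against the level of the geometries. In electronic energy in the gas phase, the change from B3LYP-D3(BJ)/def2-SVP to M06-2X/6-311+G(d,p)//B3LYP-D3(BJ)/def2-SVP lowers the barrier, counted from the reactant at its lowest located minimum, by 2.0 kcal/mol. Likewise, in electronic energy in the gas phase, the change from B3LYP-D3(BJ)/def2-SVP to M06-2X/def2-TZVP//B3LYP-D3(BJ)/def2-SVP lowers the barrier, counted from the reactant at its lowest located minimum, by 1.8 kcal/mol. The remaining comparison is this one: in electronic energy in the gas phase, the change from B3LYP-D3(BJ)/def2-SVP to ωB97X-D/def2-SVP//B3LYP-D3(BJ)/def2-SVP moves the barrier, counted from the reactant at its lowest located minimum, by 0.6 kcal/mol: the two values count as about the same.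

Does a continuum medium change the count? Going from the gas phase to a conductor-like polarizable continuum model of acetonitrile at B3LYP-D3(BJ)/def2-SVP, in electronic energy, raises the barrier, counted from the reactant at its lowest located minimum, by 3.2 kcal/mol. With the second model of that solvent, going from the gas phase to the SMD (solvation model based on density) continuum model of acetonitrile at B3LYP-D3(BJ)/def2-SVP, in electronic energy, raises the barrier, counted from the reactant at its lowest located minimum, by 3.6 kcal/mol. For the other solvent, going from the gas phase to a conductor-like polarizable continuum model of toluene at B3LYP-D3(BJ)/def2-SVP, in electronic energy, raises the barrier, counted from the reactant at its lowest located minimum, by 1.8 kcal/mol. Its second model completes the set: going from the gas phase to the SMD (solvation model based on density) continuum model of toluene at B3LYP-D3(BJ)/def2-SVP, in electronic energy, raises the barrier, counted from the reactant at its lowest located minimum, by 1.6 kcal/mol.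

Where does the step lead? The path ends with a reaction energy of -37.5 kcal/mol in electronic energy between the minima at the two ends of the path at ωB97M-V/def2-TZVP//B3LYP-D3(BJ)/def2-SVP in the gas phase. The same path has a reaction energy of -37.0 kcal/mol in electronic energy between the minima at the two ends of the path at B3LYP-D3(BJ)/def2-SVP in the gas phase. The step has a reaction energy of -37.6 kcal/mol in electronic energy between the reactant and the product, each at its lowest located minimum at ωB97M-V/def2-TZVP//B3LYP-D3(BJ)/def2-SVP in the gas phase. The blind forecast of -33.0 kcal/mol for the reaction energy in electronic energy between the reactant and the product, each at its lowest located minimum at ωB97M-V/def2-TZVP//B3LYP-D3(BJ)/def2-SVP in the gas phase turned out 4.6 kcal/mol too high.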